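Two new bonds have to be made in `CC[C:3](C)=[N+:9]=[N-:7].C[C:5]#[C:4]CC#N>>CC[C@@:3]1(C)[N:9]=[N:7][C:5](C)=[C:4]1CC#N`: C3-C4 and N7-C5. They join the two ends of the three-atom chain C3, N9, N7 to the two carbons of the triple bond C4-C5. In the first reactant, C3 carries a methyl group and an ethyl group and is drawn with a double bond to N9. N9 bears the positive formal charge, and the terminal atom N7 bears the negative one. In the other reactant, C5 carries a methyl group and C4 carries a cyanomethyl group. On the way to the product, C3-N9 drops to a single bond. The triple bond C4-C5 becomes a double bond. N9-N7 is drawn double on both sides of the arrow, and the product has no formal charges. The atoms C3, N9, N7, C5 and C4 make up a five-membered ring in the product.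

The step drawn here, read from left to right, is a 1,3-dipolar cycloaddition of a diazo compound to an alkyne.

The saddle point of this step and the minima on both sides were optimised at B3LYP-D3(BJ)/def2-SVP in gas phase, the geometry's own level. Every other level named below is a single point on those geometries. How high is the barrier at each level? What reaction energy does each level give? How far does each barrier lie from the value at the geometry's own level? For the energies that come next, unless something else is named, an energy here is an electronic energy at B3LYP-D3(BJ)/def2-SVP in the gas phase and a barrier is counted from the separated molecules.

The starting value for the step is a barrier of 10.1 kcal/mol above the separated molecules, in electronic energy at B3LYP-D3(BJ)/def2-SVP in the gas phase. A change of basis set alone brings a barrier of 12.2 kcal/mol above the separated molecules, in electronic energy at B3LYP-D3(BJ)/def2-TZVP//B3LYP-D3(BJ)/def2-SVP in the gas phase. A change of functional with the basis set kept gives a barrier of 10.0 kcal/mol above the separated molecules, in electronic energy at PBE0-D3(BJ)/def2-SVP//B3LYP-D3(BJ)/def2-SVP in the gas phase. A single point with another functional and another basis set yields a barrier of 12.9 kcal/mol above the separated molecules, in electronic energy at M06-2X/6-311+G(d,p)//B3LYP-D3(BJ)/def2-SVP in the gas phase. The final level of the series gives a barrier of 13.2 kcal/mol above the separated molecules, in electronic energy at ωB97X-D/6-311+G(d,p)//B3LYP-D3(BJ)/def2-SVP in the gas phase.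

Now the reaction energies, which compare the bicyclic-free product on the right of the arrow with the two reactants on the left. The geometry's own level assigns the step a -58.1 kcal/mol reaction energy between the separate, relaxed molecules of the two sides, in electronic energy at B3LYP-D3(BJ)/def2-SVP in the gas phase. The change of basis set brings a -53.0 kcal/mol reaction energy between the separate, relaxed molecules of the two sides, in electronic energy at B3LYP-D3(BJ)/def2-TZVP//B3LYP-D3(BJ)/def2-SVP in the gas phase. The change of functional gives a -66.2 kcal/mol reaction energy between the separate, relaxed molecules of the two sides, in electronic energy at PBE0-D3(BJ)/def2-SVP//B3LYP-D3(BJ)/def2-SVP in the gas phase. The next level yields a -59.8 kcal/mol reaction energy between the separate, relaxed molecules of the two sides, in electronic energy at M06-2X/6-311+G(d,p)//B3LYP-D3(BJ)/def2-SVP in the gas phase. The final level gives a -62.7 kcal/mol reaction energy between the separate, relaxed molecules of the two sides, in electronic energy at ωB97X-D/6-311+G(d,p)//B3LYP-D3(BJ)/def2-SVP in the gas phase.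

What remains is the shift of each barrier against the geometry's own level, in the order used above. For the change of basis set, in electronic energy in the gas phase, the change from B3LYP-D3(BJ)/def2-SVP to B3LYP-D3(BJ)/def2-TZVP//B3LYP-D3(BJ)/def2-SVP raises the barrier, counted from the separated molecules, by 2.1 kcal/mol. For the change of functional, in electronic energy in the gas phase, the change from B3LYP-D3(BJ)/def2-SVP to PBE0-D3(BJ)/def2-SVP//B3LYP-D3(BJ)/def2-SVP moves the barrier, counted from the separated molecules, by 0.1 kcal/mol: the two values count as about the same. For the next level, in electronic energy in the gas phase, the change from B3LYP-D3(BJ)/def2-SVP to M06-2X/6-311+G(d,p)//B3LYP-D3(BJ)/def2-SVP raises the barrier, counted from the separated molecules, by 2.8 kcal/mol. For the final level, in electronic energy in the gas phase, the change from B3LYP-D3(BJ)/def2-SVP to ωB97X-D/6-311+G(d,p)//B3LYP-D3(BJ)/def2-SVP raises the barrier, counted from the separated molecules, by 3.1 kcal/mol.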